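`C[BH-:7](C)[O+:5]=[C:9](C)C1CCC1`

B7 carries two methyl groups and the hydrogen H7, and it is bonded to O5, which bears a formal positive charge while boron bears a formal negative one. O5 is double-bonded to C9, and C9 bears a methyl group and a cyclobutyl ring. The step as drawn is `C[BH-:7](C)[O+:5]=[C:9](C)C1CCC1>>C[B:7](C)[O:5][C@@H:9](C)C1CCC1`.

As drawn, from left to right, this step is a hydride shift from boron to carbon in the Lewis adduct of a borane and a carbonyl compound.

What has to change? The bond H7-C9 forms and B7-H7 breaks in the same step, and C9-O5 drops to a single bond. In the product, boron keeps both of its methyl groups and O5, and C9 carries the former H7 beside its methyl group and its ring.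

How high is the saddle point between these two structures, and what does that figure depend on? Unless something else is named, an energy here is an electronic energy at ωB97M-V/def2-TZVP on geometries from B3LYP-D3(BJ)/def2-SVP in the gas phase, and a barrier is counted from the reactant at its lowest located minimum. On that footing, the step has a barrier of 12.2 kcal/mol in electronic energy above the reactant at its lowest located minimum at ωB97M-V/def2-TZVP//B3LYP-D3(BJ)/def2-SVP in the gas phase.

What becomes of this figure as the kind of energy changes? Zero-point energy is the vibrational energy that a molecule keeps even at the absolute zero of temperature. With this term included, the step shows a barrier of 11.6 kcal/mol in electronic energy with zero-point energy above the reactant at its lowest located minimum at ωB97M-V/def2-TZVP//B3LYP-D3(BJ)/def2-SVP in the gas phase. Going from electronic energy to electronic energy with zero-point energy at B3LYP-D3(BJ)/def2-SVP in the gas phase moves the barrier, counted from the reactant at its lowest located minimum, by 0.6 kcal/mol, which counts as about the same.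

Enthalpy comes next, with a barrier of 11.1 kcal/mol in enthalpy above the reactant at its lowest located minimum at ωB97M-V/def2-TZVP//B3LYP-D3(BJ)/def2-SVP in the gas phase.

The free energy is the next question. The harmonic treatment gives a barrier of 13.1 kcal/mol in free energy (harmonic, 1 atm) above the reactant at its lowest located minimum at ωB97M-V/def2-TZVP//B3LYP-D3(BJ)/def2-SVP in the gas phase. Going from electronic energy to free energy (harmonic, 1 atm) at B3LYP-D3(BJ)/def2-SVP in the gas phase moves the barrier, counted from the reactant at its lowest located minimum, by 0.9 kcal/mol, which counts as about the same.

How do the low modes enter? Their treatment after Grimme brings a barrier of 12.3 kcal/mol in free energy (low modes after Grimme, 1 atm) above the reactant at its lowest located minimum at ωB97M-V/def2-TZVP//B3LYP-D3(BJ)/def2-SVP in the gas phase. Going from electronic energy to free energy (low modes after Grimme, 1 atm) at B3LYP-D3(BJ)/def2-SVP in the gas phase moves the barrier, counted from the reactant at its lowest located minimum, by 0.1 kcal/mol, which counts as about the same.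

And the standard state? The harmonic treatment now comes to a barrier of 13.1 kcal/mol in free energy (harmonic, 1 M) above the reactant at its lowest located minimum at ωB97M-V/def2-TZVP//B3LYP-D3(BJ)/def2-SVP in the gas phase. The treatment after Grimme comes to a barrier of 12.3 kcal/mol in free energy (low modes after Grimme, 1 M) above the reactant at its lowest located minimum at ωB97M-V/def2-TZVP//B3LYP-D3(BJ)/def2-SVP in the gas phase.

What do other levels of theory make of the same geometries? On the geometries optimised at B3LYP-D3(BJ)/def2-SVP, the saddle point's and those of the minima on both sides, the barrier in electronic energy above the reactant at its lowest located minimum in the gas phase comes to 13.3 kcal/mol at B3LYP-D3(BJ)/def2-SVP, 14.9 kcal/mol at B3LYP/6-31G(d), 13.1 kcal/mol at B3LYP-D3(BJ)/6-31G(d), 11.8 kcal/mol at M06-2X/6-311+G(d,p) and 12.2 kcal/mol at ωB97M-V/def2-TZVP.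

How far does each of these stand from the level that produced the geometries? In electronic energy in the gas phase, the change from B3LYP-D3(BJ)/def2-SVP to B3LYP/6-31G(d)//B3LYP-D3(BJ)/def2-SVP raises the barrier, counted from the reactant at its lowest located minimum, by 1.6 kcal/mol. Then, in electronic energy in the gas phase, the change from B3LYP-D3(BJ)/def2-SVP to B3LYP-D3(BJ)/6-31G(d)//B3LYP-D3(BJ)/def2-SVP moves the barrier, counted from the reactant at its lowest located minimum, by 0.2 kcal/mol, which counts as about the same. And in electronic energy in the gas phase, the change from B3LYP-D3(BJ)/def2-SVP to M06-2X/6-311+G(d,p)//B3LYP-D3(BJ)/def2-SVP lowers the barrier, counted from the reactant at its lowest located minimum, by 1.5 kcal/mol.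

Where does the step lead once the saddle point is passed?

The step has a -40.9 kcal/mol reaction energy in electronic energy between the minima at the two ends of the path at B3LYP-D3(BJ)/def2-SVP in the gas phase.

It also has a -41.0 kcal/mol reaction energy in electronic energy between the minima at the two ends of the path at ωB97M-V/def2-TZVP//B3LYP-D3(BJ)/def2-SVP in the gas phase.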